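`c1coc([C@H:10]2[CH:7]=[CH:4][CH2:8][CH:9]=[CH:11]2)c1>>c1coc(-[c:10]2[cH:7][cH:4][cH:8][cH:9][cH:11]2)c1.[H][H]`

`COC(=O)c1ccc([C@@H:10]2[CH:7]=[CH:4][CH2:8][CH:9]=[CH:11]2)cc1>>COC(=O)c1ccc(-[c:10]2[cH:7][cH:4][cH:8][cH:9][cH:11]2)cc1.[H][H]`

Read from left to right, both reactions drawn here are of one class: each is a loss of dihydrogen from a cyclohexa-1,4-diene to an arene.

The 2-furyl member and the 4-(methoxycarbonyl)phenyl member share the ring that reacts and every bond made or broken in it. That ring has six carbons and two double bonds. By the labels, C10 and C8 are its two saturated carbons, and C10 is bonded to C7 and C11, C8 to C4 and C9. The double bonds are C7-C4 and C9-C11. C10 carries H10 and the group, and C8 carries H8 and a second hydrogen that stays on it. One bond forms and two break: H10-H8 forms, while H10-C10 and C8-H8 break, so H10 and H8 leave the ring as one molecule of dihydrogen.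

The one thing changed is the group on C10, an atom that gives up its bond to H10 and keeps the group. In the 2-furyl member that group is a furan ring, five-membered with one oxygen, joined to C10 through the ring carbon next to the oxygen. In the 4-(methoxycarbonyl)phenyl member it is a benzene ring joined to C10, with a methyl ester on the para carbon, so that benzene ring separates the ester group from C10.

All six carbons of the reacting ring end up in a benzene ring that carries the group on C10. The 2-furyl member's product is a benzene ring joined to a furan ring, and the 4-(methoxycarbonyl)phenyl member's product is two joined benzene rings, one bearing the ester group.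

Each structure is the one optimised at B3LYP-D3(BJ)/def2-SVP, whatever the level of its energy; no lower barrier is named where the two lie within 1.0 kcal/mol; either member's barrier starts from the reactant at its lowest located minimum; electronic energy and the gas phase hold for every barrier here.

At B3LYP-D3(BJ)/def2-SVP, the 2-furyl member has a barrier of 42.8 kcal/mol and the 4-(methoxycarbonyl)phenyl member one of 45.2 kcal/mol, a gap of 2.4 kcal/mol with the 2-furyl member as the lower.

The 2-furyl member's barrier stands at 43.5 kcal/mol and the 4-(methoxycarbonyl)phenyl member's at 45.5 kcal/mol at B3LYP-D3(BJ)/def2-TZVP, a gap of 2.0 kcal/mol with the 2-furyl member as the lower.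

With the change of level the 2-furyl member's barrier moves by +0.7 kcal/mol and the 4-(methoxycarbonyl)phenyl member's by +0.3 kcal/mol; the gap between the two, counted as the 4-(methoxycarbonyl)phenyl member's barrier less the 2-furyl member's, changes from +2.4 kcal/mol to +2.0 kcal/mol, by 0.4 kcal/mol.

Across 107 counted pairs of 71 reactions in this class, by size, the median move is 0.4 kcal/mol for a barrier and 0.1 kcal/mol for a gap, and eight gaps of ten move by 0.4 kcal/mol or less; of the 45 pairs whose gap is called at B3LYP-D3(BJ)/def2-SVP, the order is kept at B3LYP-D3(BJ)/def2-TZVP by 41, turned round by none and too close to call for 4; this pair is one of those counted.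

If a further pair of this class is in question, the estimate of the gap at B3LYP-D3(BJ)/def2-TZVP is the gap at B3LYP-D3(BJ)/def2-SVP, to within 0.4 kcal/mol in eight cases of ten; against a gap's 0.1 kcal/mol, a barrier's own median move is 0.4 kcal/mol: twice as much or more; how true either level is lies outside these numbers.

With 0.4 kcal/mol, the move of this pair's gap lies within the 0.4 kcal/mol that eight of ten keep; and the order stands: the lower barrier is the 2-furyl member's at B3LYP-D3(BJ)/def2-SVP and at B3LYP-D3(BJ)/def2-TZVP.

How often such an estimate holds was counted on some computed cases of the class; for further cases it may hold less often.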